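`Cl[C:5]#[N+:6][O-:7].CC1(C)CC(C)(C)[C:3]1=[S:4]`

What does a chlorine atom on C5, in place of hydrogen, do to the barrier and the transition state of the addition `Cl[C:5]#[N+:6][O-:7].CC1(C)CC(C)(C)[C:3]1=[S:4]>>CC1(C)CC(C)(C)[C:3]12[O:7][N:6]=[C:5](Cl)[S:4]2`, whose hydrogen member is `[CH:5]#[N+:6][O-:7].CC1(C)CC(C)(C)[C:3]1=[S:4]>>CC1(C)CC(C)(C)[C:3]12[O:7][N:6]=[CH:5][S:4]2`?

The bonds to be made are C5-S4 and O7-C3, and they close a five-membered ring of C3, O7, N6, C5 and S4. S4-C3 drops to a single bond in the same step. C5-N6 is drawn triple in the reactant and double in the product. The partner, `CC1(C)CC(C)(C)C1=S`, is the same in both reactions, with its carbon-sulfur double bond on a four-membered ring. The two reactions differ in one group, the one on C5: hydrogen in one member, chlorine in the other. C5 is itself a reacting atom, one that gains a bond. O7, at the other new bond, is joined to C5 through N6.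

How high is the barrier in each member? What does each transition state look like at C5-S4 and at O7-C3? Where does each reaction end?

The level is ωB97M-V/def2-TZVP//B3LYP-D3(BJ)/def2-SVP in the gas phase, the energies are given in electronic energy and a barrier is counted from the separated molecules, unless something else is named. On the barrier, going from the hydrogen member to the chloro member lowers the barrier in electronic energy above the separated molecules at ωB97M-V/def2-TZVP//B3LYP-D3(BJ)/def2-SVP in the gas phase by 4.1 kcal/mol, from 9.6 kcal/mol to 5.5 kcal/mol.

Now the two transition states. Bond orders are Wiberg bond orders in the IAO basis and charges are IAO charges, at B3LYP-D3(BJ)/def2-SVP. Along the path, the transition state is early in both members. The new bond at the changed atom is C5-S4, and the other new bond is O7-C3. How far has each come in the chloro member, and how far in the hydrogen member? The two members are about the same in the share of its change in bond order that C5-S4 has made, the share of its change in bond order that O7-C3 has made, the charge on O7, the charge on S4 and the charge on C3, all at the transition state.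

Next comes the atom that carries the group. What charge sits on C5 at the saddle point? The charge on C5 at the transition state of the hydrogen member, -0.13 e, is more negative than that at the transition state of the chloro member, -0.06 e.

Where does each reaction end, with the products `CC1(C)CC(C)(C)C12ON=C(Cl)S2` and `CC1(C)CC(C)(C)C12ON=CS2`? The reaction energy in electronic energy between the separate, relaxed molecules of the two sides at ωB97M-V/def2-TZVP//B3LYP-D3(BJ)/def2-SVP in the gas phase for the hydrogen member, -45.1 kcal/mol, is higher than that for the chloro member, -55.0 kcal/mol.

The geometry optimisation has barriers of its own: the barrier in electronic energy above the separated molecules at B3LYP-D3(BJ)/def2-SVP in the gas phase for the chloro member, -0.1 kcal/mol, is lower than that for the hydrogen member, 4.5 kcal/mol.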